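Start with what stays the same on both sides of the step: the piperazine ring, the benzoyl group with its methoxy groups, the ether link and every bond in the molecule. Each atom keeps its partners, and the end is drawn exactly as the start is. You have this molecule in front of you: `COc1cccc(C(=O)N2CCN(C(=O)COc3cc(C)[c:1]([NH:2][C:4](=[O:3])[CH3:6])[cH:7]c3)CC2)c1OC`. The moving part is C4-N2, the bond from the acetyl carbon C4 to the nitrogen N2, which also carries H2 and the ring carbon C1. What happens here is a turn about the bond from carbon to nitrogen in an N-aryl amide. A methyl group sits on the ring carbon beside C1, and C7 stands on the other side of C1. Which atom faces the oxygen? Before the turn C1 stands on the side of O3, and after the turn H2 does. What stands behind the numbers you will meet? OrbMol v2 (a neural network potential) yielded both geometries and energies.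

The forecaster saw only the drawing and the motion. It read the start as the ordinary secondary amide arrangement, with the ring on the oxygen side and the acetyl methyl C6 pointing away from the ring, and it judged that the end put the ring beside C6, the less favoured arrangement, so it placed the end above the start. It reasoned that the ring methyl next to C1 already turned the aryl plane out of the amide plane at the start, so less stability stood to be lost, and that the ring could stand almost perpendicular in the end form to limit its contact with C6. For the barrier it looked to the broken resonance between the nitrogen lone pair and the carbonyl, and it thought that an aryl group competing for that pair weakened the partial double bond and brought the barrier below that of simple alkyl amides. It added that the ortho twist eased this competition a little, that the gas phase gave the start no polar stabilisation, and that the distant ether and piperazine amide hardly mattered. At the saddle point it pictured a pyramidalised nitrogen with its lone pair out of conjugation and a stretched C4-N2.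

Let us go to the calculation itself. Counting starts at the starting form, in gas-phase electronic energy. On that scale the step carries a 14.6 kcal/mol barrier. A single starting conformer underlies the barrier. On the barrier the forecaster offered 16.5 kcal/mol, which is 1.9 kcal/mol too high. Look next at the far end of the step. The end lies 2.3 kcal/mol below the start, which leaves 16.9 kcal/mol for the reverse step. The forecast of 2.5 kcal/mol for end minus start was 4.8 kcal/mol too high. What was the method built to imitate? The potential approximates ωB97M-V in def2-TZVPD.

Turn to the top of the barrier, and begin with the bond that turns. At the saddle point C4-N2 stands at 1.44 Å; it is 1.37 Å before the turn and 1.37 Å after the turn. The guess of 1.44 Å for the axis at the saddle point met the computed value. What about the other bonds at C4? At the saddle point C4-C6 is 1.50 Å; it is 1.51 Å before the turn and 1.51 Å after the turn, and C4-O3 comes to 1.20 Å in the transition state, against 1.21 Å before the turn and 1.22 Å after the turn. How does the nitrogen sit? The sum of the three bond angles at N2 goes from 358° before the turn to about 350° at the saddle point and to 360° after the turn. How far has the acetyl group gone round? Before the turn the torsion angle O3-C4-N2-C1 is about -10°, at the saddle point -62°, after the turn about 175°, and the torsion angle O3-C4-N2-H2 reads 81° in the transition state, against about -175° before the turn and about 0° after the turn. At the transition state C1 and H2 straddle the carbonyl plane and lean toward O3. Does the ring stay put? At the transition state the twist about C1-N2 (zero when flat) comes to about 10°; it is about 5° before the turn and about 85° after the turn. The forecaster's guess that the ring was already twisted at the start did not hold: in this starting conformer it lies nearly in the amide plane. A turn about C1-N2 comes with the motion. One last note for you as you read this path. Only one of the two ways over the top was calculated.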